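What the forecaster could see: the structures, the bonds that change, and what was asked. What it could not see: any number from the calculation.

The step as drawn, with labels on the reacting atoms: `CC1(C)C=C(C(=O)NC[C@@H](O)C[N@@H+:8](Cc2cccs2)[C@:10](Oc2ccccc2)(OC(C)(C)C)[O-:9])C(C)(C)N1.c1ccc[nH:5][c:3]1=[O:1]>>[C@H](O)(C[N:8](Cc1cccs1)[C@@:10](Oc1ccccc1)([OH:9])OC(C)(C)C)CNC(C1=CC(NC1(C)C)(C)C)=O.c1[n:5][c:3]([OH:1])ccc1`

The step is a proton relay via 2-pyridone which converts a zwitterionic tetrahedral adduct into the neutral form.

Reading the drawing: C10 is a tetrahedral carbon carrying O9, a phenoxy group, a tert-butoxy group and N8. O9 has a formal negative charge. N8 has a formal positive charge and bears H8 and a thienylmethyl group. In the pyridone, H5 sits on N5, and O1 is the carbonyl oxygen on C3. The amide and the five-membered ring at the other end of the substrate are drawn the same on both sides. Two bonds form, O9-H5 and H8-O1, and two break, N8-H8 and N5-H5. In the products O9 carries the former H5, N8 is a neutral amine, and O1 carries the former H8 on the hydroxypyridine.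

The forecaster expected the transfer of H8 from N8 to O1 to set the barrier. It reasoned that protonated N8 would be acidic and that O1 would gain negative charge as H5 left, so this transfer should come easily. The forecaster expected the main cost to lie in arranging both transfers around tetrahedral C10. The forecaster judged the step exothermic, so the transition state should be early for H8. It expected N8-H8 to be stretched moderately and H8-O1 to be the longer of the two.

Now the calculation. The source of the energies and coordinates is a neural network potential named OrbMol v2. Convention for everything below: the measure is gas-phase electronic energy, from the starting minimum, unless noted; in that minimum the molecules lie together as a single complex.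

The climb comes out as a 7.4 kcal/mol barrier. The blind guess of 3.5 kcal/mol for the barrier proved 3.9 kcal/mol too low. Across the whole step the computation gives a reaction energy of -0.2 kcal/mol, from the first minimum to the last, where the products remain together as one complex. One initial conformer underlies the barrier.

Next, the geometry of the saddle point. Wiberg bond orders are those of GFN2-xTB. Take H5, which moves from N5 to O9. In the reactant the computation yields an N5-H5 distance of 1.04 Å in the path's first minimum, and the saddle point carries N5-H5 measuring 1.14 Å in the transition state. On the receiving side the saddle point has an O9-H5 length of 1.39 Å in the transition structure, and the product has O9-H5 of length 1.00 Å at the end of the path. At the transition state the same proton shows a bond order of 0.62 for N5-H5 in the transition state and a bond order of 0.26 for O9-H5. Two carbon-oxygen bonds come next, with a bond order of 1.19 for C10-O9 and a bond order of 1.29 for O1-C3.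

H8 gets the same treatment, with a bond order of 0.29 for N8-H8 and a bond order of 0.57 for H8-O1. Then its lengths. The reactant has N8-H8 measuring 1.04 Å at the reactant end, and the saddle point has N8-H8 measuring 1.42 Å in the transition structure. The forecast of 1.20 Å for N8-H8 ended up 0.22 Å too short. On the oxygen side of H8, the product has H8-O1 at 0.99 Å at the end of the path, and the saddle point has H8-O1 at 1.12 Å in the transition state. The guess of 1.35 Å for H8-O1 lay 0.23 Å too long. The potential was trained to match ωB97M-V with def2-TZVPD. The energy of the saddle point was lowered by three tenths of a kcal/mol, to agree with DFT on like steps.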